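The aryl azide `Fc1ccc([N:5]=[N+:1]=[N-:7])cc1` carries its para-fluorophenyl ring on N5, while N1 is the central nitrogen and N7 the terminal one, with no substituent. The alkene `N#CC[CH:8]=[CH2:2]` has a cyanomethyl group on C8, and C2 is a bare methylene end. The cyano group stands one methylene away from the double bond, and the fluorine stands para to N5 on the aryl ring.

N5 and N7 are the two ends of the azide, and C8 and C2 are the two ends of the double bond, so two pairings are open. In the path named substituted carbon at substituted nitrogen, `Fc1ccc([N:5]=[N+:1]=[N-:7])cc1.N#CC[CH:8]=[CH2:2]>>N#CC[C@H:8]1[N:5](c2ccc(F)cc2)[N:1]=[N:7][CH2:2]1`, N5-C8 and N7-C2 form. In the path named substituted carbon at terminal nitrogen, `Fc1ccc([N:5]=[N+:1]=[N-:7])cc1.N#CC[CH:8]=[CH2:2]>>N#CC[C@H:8]1[N:7]=[N:1][N:5](c2ccc(F)cc2)[CH2:2]1`, N5-C2 and N7-C8 form. On both paths C8-C2 and N5-N1 drop to single bonds. The products are `N#CC[C@@H]1CN=NN1c1ccc(F)cc1` and `N#CC[C@@H]1CN(c2ccc(F)cc2)N=N1`, each a five-membered ring of three nitrogens and two carbons. They differ in the neighbour of the aryl-bearing nitrogen: in the former it is the carbon with the cyanomethyl group, in the latter the ring methylene.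

From the structures one would expect the cyano group to act on the double bond only inductively. The forecaster reasoned that the alkene would behave like a simple alkyl-substituted terminal alkene. The forecaster thought that the occupied orbital of the alkene would interact mainly with the empty orbital of the azide. It reasoned that the empty orbital would be largest at N5 (a mistake, since in an azide it is largest at the terminal nitrogen, N7) and that the occupied orbital would have its larger lobe at C8. On the forecaster's premises, matching large lobe with large lobe should favour joining N5 to C8. Repulsion between the aryl ring and the chain on C8 should work against this pairing, but the forecaster judged that the orbital matching would be the more robust effect. The forecaster expected that the substituted carbon at substituted nitrogen path would have the lower barrier.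

Energies are given in electronic energy at ωB97M-V/def2-TZVP//B3LYP-D3(BJ)/def2-SVP in the gas phase and a barrier is counted from the separated molecules, unless something else is named. The blind forecast that the substituted carbon at substituted nitrogen path would have the lower barrier does not hold: the barrier in electronic energy above the separated molecules at ωB97M-V/def2-TZVP//B3LYP-D3(BJ)/def2-SVP in the gas phase on the substituted carbon at substituted nitrogen path, 18.0 kcal/mol, and that on the substituted carbon at terminal nitrogen path, 17.8 kcal/mol, are about the same.

Each path runs through a transition state in which the reacting atoms form a ring of five atoms. Take the path that joins C8 to N5. Its saddle point shows N5-C8 at 2.17 Å and N7-C2 at 2.07 Å at the transition state of the substituted carbon at substituted nitrogen path. N7-C2 at the transition state of the substituted carbon at substituted nitrogen path, 2.07 Å, is shorter than N5-C8, 2.17 Å. For how far each new bond has come, bond orders are Wiberg bond orders in the IAO basis, at B3LYP-D3(BJ)/def2-SVP. N5-C8 has covered 33% of the way to its product bond order at the transition state of the substituted carbon at substituted nitrogen path, and N7-C2 has covered 41% of the way to its product bond order.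

Now the path that joins C8 to N7. Its saddle point has N5-C2 at 2.13 Å and N7-C8 at 2.13 Å at the transition state of the substituted carbon at terminal nitrogen path. N5-C2 at the transition state of the substituted carbon at terminal nitrogen path, 2.13 Å, and N7-C8, 2.13 Å, are about the same. N5-C2 has covered 35% of the way to its product bond order at the transition state of the substituted carbon at terminal nitrogen path, and N7-C8 has covered 37% of the way to its product bond order. On where the saddle points lie, the transition state is early in both paths.

Set side by side, the barrier in electronic energy above the separated molecules at ωB97M-V/def2-TZVP//B3LYP-D3(BJ)/def2-SVP in the gas phase of the substituted carbon at terminal nitrogen path and that of the substituted carbon at substituted nitrogen path lie 0.2 kcal/mol apart, which counts as about the same. The substituted carbon at terminal nitrogen path and the substituted carbon at substituted nitrogen path lie too close to name a winner. Toward the products, the reaction energy in electronic energy between the separate, relaxed molecules of the two sides at ωB97M-V/def2-TZVP//B3LYP-D3(BJ)/def2-SVP in the gas phase on the substituted carbon at substituted nitrogen path, -30.4 kcal/mol, and that on the substituted carbon at terminal nitrogen path, -31.0 kcal/mol, are about the same. For comparison, the barrier in electronic energy above the separated molecules at B3LYP-D3(BJ)/def2-SVP in the gas phase on the substituted carbon at substituted nitrogen path, 11.8 kcal/mol, and that on the substituted carbon at terminal nitrogen path, 11.7 kcal/mol, are about the same.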